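How far along its path does the saddle point of this step lie, and how does that compare with the other steps of its class?

Let us begin at the reactant end of the path, before any bond has started to change, and write the whole step down: `C[Si](C)(C)O[C@H:3]1[C:4](C)=[CH:9][C:2]1=O>>C[Si](C)(C)O/[CH:3]=[C:4](/C)[CH:9]=[C:2]=O`. The step drawn here, read from left to right, is an electrocyclic ring opening of a cyclobutenone to a vinylketene.

Take the left-hand structure and walk round its ring, which is made of four carbon atoms: C2, C3, C4 and C9. C2 is the carbonyl carbon, joined to C3 on one side and to C9 on the other. C3 is the one saturated ring carbon. It carries a hydrogen and the trimethylsilyloxy group, whose oxygen links it to a silicon atom with three methyl groups, and the drawing marks C3 as a stereocentre. C4 and C9 share the double bond of the ring. C4 carries a methyl group and C9 carries a hydrogen.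

Now read across to the right-hand structure. The ring is gone, and the same atoms stand in an open chain: the trimethylsilyloxy group, then C3, C4, C9, C2 and the carbonyl oxygen at the end. To get there, C2-C3 breaks. That is the one bond lost, and no bond forms between atoms that were apart. The other three changes are changes of order within the same carbon skeleton. C2-C9 rises to a double bond, so C2 ends up doubly bonded to both C9 and its oxygen, and this is the ketene unit. C4-C3 rises to a double bond, and C9-C4 drops to a single bond.

What sits at the bond that breaks? At one end, C2 bears the carbonyl oxygen. At the other end, C3 bears the trimethylsilyloxy group and its hydrogen. Next to C3 stands C4 with its methyl group, and next to C2 stands C9 with its hydrogen. In the product the trimethylsilyloxy group is still on C3 and the methyl group still on C4, now at the two ends of a double bond whose arrangement the drawing specifies. A path traced from the saddle point down to both of these structures answers the rest.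

A bond's progress is the share made of its change in Wiberg bond order from end to end of the path; the energies, electronic, in the gas phase, at B3LYP-D3(BJ)/def2-SVP, count from the minimum at the reactant end of the path. This step's barrier is 35.8 kcal/mol and its reaction energy -5.2 kcal/mol. At the saddle point C2-C3 measures 2.11 Å (bond order 0.41). The breaking bond has come 57% of its way at the saddle point; the 632 steps of its class computed alike show a median of 59%, eight of ten between 56% and 63%: this step lies at the lower edge of that span, within a point of its end. Halved at the median of their reaction energies, -1.5 kcal/mol, these steps show a median of 58% at the saddle points of the half with the lower reaction energies and of 60% in the other half: in this class the bonds have come less far at the saddle points of the steps with the lower reaction energies; this step is of the half with the lower reaction energies. Beside two other classes computed alike, from the most downhill on, each with its median reaction energy and the median of how far the bonds have come at its saddle points: a 1,3-dipolar cycloaddition of a nitrile imine to an alkene, 273 steps: -56.0 kcal/mol, 23%; a propargyl Claisen-type [3,3]-sigmatropic rearrangement to an allene, 120 steps: -24.9 kcal/mol, 38%; this step's class, 632 steps: -1.5 kcal/mol, 59%. Eight of ten or more of the steps of this step's class keep within 4 points of its median; allow for as much on a next step of the class; less far the lower that next step's reaction energy.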